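`[CH:7]#[N+:6][NH-:5].CCC[C:8]1=[CH:1]CCCC1>>CCC[C@:8]12CCCC[C@H:1]1[CH:7]=[N:6][NH:5]2`

`[CH:7]#[N+:6][NH-:5].CCOC(=O)[C:8]1=[CH:1]CCCC1>>CCOC(=O)[C@@:8]12CCCC[C@@H:1]1[CH:7]=[N:6][NH:5]2`

The pair shown is made of two reactions of a single class: each time, from left to right as drawn, a 1,3-dipolar cycloaddition of a nitrile imine to an alkene.

Common to both reactions is the nitrile imine on the left-hand side, a chain of three atoms: C7 carries one hydrogen and is triply bonded to N6, which bears the positive charge, and N6 is singly bonded to N5, which carries one hydrogen and the negative charge. The other molecule on that side is, in each case, a six-membered carbon ring with one double bond, C1-C8; C1 carries one hydrogen. The right-hand side of each reaction is a single uncharged molecule with two fused rings that share C1-C8: the six-membered ring and a new five-membered ring of C1, C7, N6, N5 and C8. The new bonds are C7-C1 and N5-C8. C1-C8 drops to a single bond, and C7-N6 is drawn triple on the left and double on the right. The one group that is changed stands on C8: a propyl group in the propyl member, and in the ethoxycarbonyl member an ethoxycarbonyl group, joined through its carbonyl carbon. On the left-hand side it sits on an atom of the double bond; on the right-hand side it sits on C8 at the ring fusion, where C8 is bonded to N5.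

Which member has the lower, that is the more negative, reaction energy is said only for differences above 1.0 kcal/mol; only the medium changes; the reaction energies stay electronic and at B3LYP-D3(BJ)/def2-SVP; for both members the reaction energy is taken between the separate, relaxed molecules of the two sides, right-hand side less left-hand side; in the solvent model no structure is relaxed again: reactants and products stand as optimised in the gas phase.

The propyl member has a reaction energy of -61.7 kcal/mol in the gas phase, the ethoxycarbonyl member one of -59.4 kcal/mol; the difference comes to 2.3 kcal/mol, and the lower value belongs to the propyl member.

In a conductor-like polarizable continuum model of acetonitrile, -60.8 kcal/mol is computed as the reaction energy of the propyl member, -57.2 kcal/mol as that of the ethoxycarbonyl member; the difference comes to 3.6 kcal/mol, and the lower value belongs to the propyl member.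

The difference, the ethoxycarbonyl member's reaction energy less the propyl member's, is what a formal exchange would cost or give: the ethoxycarbonyl member's reaction forwards together with the propyl member's backwards.

From the gas phase to the conductor-like model of acetonitrile, +0.9 kcal/mol is the shift of the propyl member's reaction energy and +2.2 kcal/mol that of the ethoxycarbonyl member's; that takes the difference from +2.3 kcal/mol to +3.6 kcal/mol: a change of 1.3 kcal/mol.

From 213 reactions of this class 178 pairs were formed and counted: 0.7 kcal/mol is the median size of a difference's change, 1.2 kcal/mol that of a reaction energy's shift; in eight pairs out of ten the change is 1.2 kcal/mol or less; a lower member is named in the gas phase in 123 pairs; in the conductor-like model of acetonitrile that member stays lower in 109, gives way in none, and the call is too close in 14; this pair is one of the pairs counted for the class.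

On a further pair from this class, take the difference as it stands in the gas phase and use that value in the conductor-like model of acetonitrile: eight pairs out of ten stay within 1.2 kcal/mol; the ranking is kept in 109 of 123 ranked pairs; for a single reaction energy the median shift is 1.2 kcal/mol: above a difference's 0.7 kcal/mol, yet under twice that; the 1.2 kcal/mol reflects how the differences scatter, not how accurate the continuum model is.

Held against that rule, this pair's difference changes by 1.3 kcal/mol, outside the rule's 1.2 kcal/mol; and the propyl member keeps the lower reaction energy from the gas phase to the conductor-like model of acetonitrile.

How often such an estimate holds was counted on some computed cases of the class; for further cases it may hold less often.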